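The bonds to be made and broken can be read from `C[C:6]#[N+:5][S-:4].FC(F)(F)Oc1ccc([C:2]#[N:8])cc1>>C[c:6]1[n:5][s:4][c:2](-c2ccc(OC(F)(F)F)cc2)[n:8]1`. Two bonds form, C6-N8 and S4-C2. In the nitrile sulfide, C6 carries the methyl group and is joined by a triple bond to N5, and N5 carries S4. In the other reactant, C2 carries the benzene ring with its trifluoromethoxy group and is joined by a triple bond to N8. The drawing marks no bond as broken outright: C6-N5 and N8-C2, triple in the reactants, remain links in the ring of the product, which runs through C6, N5, S4, C2 and N8 in that sequence. The step drawn here, read from left to right, is a 1,3-dipolar cycloaddition of a nitrile sulfide to a nitrile.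

How high is the barrier on the way to that ring, and how far does the number differ from level to level? The saddle point and the minima on both sides were optimised at B3LYP-D3(BJ)/def2-SVP; every other level is a single point on those structures. The level is B3LYP-D3(BJ)/def2-SVP in the gas phase and the energies are given in electronic energy, unless something else is named; a barrier is counted from the separated molecules.

Start with the dispersion term: at B3LYP-D3(BJ)/def2-SVP, in electronic energy, the D3(BJ) dispersion term lowers the barrier, counted from the separated molecules, by 6.4 kcal/mol. Exchanging the basis set alone is the next case: going from B3LYP-D3(BJ)/def2-SVP to B3LYP-D3(BJ)/6-31G(d)//B3LYP-D3(BJ)/def2-SVP, in electronic energy in the gas phase, moves the barrier, counted from the separated molecules, by 0.9 kcal/mol, which counts as about the same. With a different functional and a different basis set, going from B3LYP-D3(BJ)/def2-SVP to M06-2X/6-311+G(d,p)//B3LYP-D3(BJ)/def2-SVP, in electronic energy in the gas phase, raises the barrier, counted from the separated molecules, by 4.8 kcal/mol. Keeping that functional and exchanging the basis set again, going from B3LYP-D3(BJ)/def2-SVP to M06-2X/def2-TZVP//B3LYP-D3(BJ)/def2-SVP, in electronic energy in the gas phase, raises the barrier, counted from the separated molecules, by 5.5 kcal/mol. Where the basis set and the dispersion term of the geometry's own level stay and another functional enters, going from B3LYP-D3(BJ)/def2-SVP to PBE0-D3(BJ)/def2-SVP//B3LYP-D3(BJ)/def2-SVP, in electronic energy in the gas phase, moves the barrier, counted from the separated molecules, by 0.9 kcal/mol, which counts as about the same.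

The barriers themselves come in the same order of levels. Keeping the structures of the saddle point and of the minima on both sides as B3LYP-D3(BJ)/def2-SVP gave them, the barrier in electronic energy above the separated molecules in the gas phase is 3.3 kcal/mol at B3LYP-D3(BJ)/def2-SVP, 9.7 kcal/mol at B3LYP/def2-SVP, 4.2 kcal/mol at B3LYP-D3(BJ)/6-31G(d), 8.1 kcal/mol at M06-2X/6-311+G(d,p), 8.8 kcal/mol at M06-2X/def2-TZVP and 2.4 kcal/mol at PBE0-D3(BJ)/def2-SVP.

The remaining question concerns the two sides of the drawn equation, the reactants and the product. The calculation finds a -53.8 kcal/mol reaction energy in electronic energy between the separate, relaxed molecules of the two sides at B3LYP-D3(BJ)/def2-SVP in the gas phase. Beside it stands a -47.0 kcal/mol reaction energy in electronic energy between the separate, relaxed molecules of the two sides at B3LYP/def2-SVP//B3LYP-D3(BJ)/def2-SVP in the gas phase. Next comes a -52.5 kcal/mol reaction energy in electronic energy between the separate, relaxed molecules of the two sides at B3LYP-D3(BJ)/6-31G(d)//B3LYP-D3(BJ)/def2-SVP in the gas phase. The same step then shows a -51.1 kcal/mol reaction energy in electronic energy between the separate, relaxed molecules of the two sides at M06-2X/6-311+G(d,p)//B3LYP-D3(BJ)/def2-SVP in the gas phase. After that stands a -52.5 kcal/mol reaction energy in electronic energy between the separate, relaxed molecules of the two sides at M06-2X/def2-TZVP//B3LYP-D3(BJ)/def2-SVP in the gas phase. The step closes with a -63.9 kcal/mol reaction energy in electronic energy between the separate, relaxed molecules of the two sides at PBE0-D3(BJ)/def2-SVP//B3LYP-D3(BJ)/def2-SVP in the gas phase.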